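`C[C:4](=[CH2:1])[CH-:7][N+:9](c1ccc(C#N)cc1)=[CH2:8]>>C[C:4]1=[CH:7][N:9](c2ccc(C#N)cc2)[CH2:8][CH2:1]1`

`Cc1ccc([N+:9]([CH-:7][C:4](C)=[CH2:1])=[CH2:8])cc1>>Cc1ccc([N:9]2[CH:7]=[C:4](C)[CH2:1][CH2:8]2)cc1`

Taken from left to right as drawn, the one reaction is a 1,5-electrocyclisation of a C-vinyl azomethine ylide and so is the other.

The single change between the two structures lies on the benzene ring attached to N9: the 4-cyanophenyl member has a cyano group at the ring carbon opposite the attachment point, and the 4-methylphenyl member has a methyl group at that carbon. The rest of the drawing is common to both. On the left-hand side stands an open chain. C1 is a methylene end, double-bonded to C4, which carries a methyl group and is singly bonded to C7. C7 has the formal negative charge and is singly bonded to N9. N9 has the formal positive charge and is double-bonded to C8, the other methylene end. On the right-hand side stands a five-membered ring without formal charges. Going round it, the atoms are N9, C7, C4, C1 and C8. The right-hand side has one bond that the left-hand side lacks: C8-C1 forms and closes the ring. C7-C4 rises to a double bond. C4-C1 drops to a single bond, and N9-C8 drops to a single bond. The benzene ring sits directly on N9, an atom whose bonds change, on both sides of each reaction. The cyano or methyl group sits further off, across that ring from N9, on both sides too.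

At neither level is a structure relaxed again: reactants and products stand as optimised at B3LYP-D3(BJ)/def2-SVP; both reaction energies are defined alike: the difference between the reactant and the product, each at its lowest located minimum, with the left-hand side subtracted; the four reaction energies are electronic energies, computed for the gas phase; lower means further towards the negative; at 1.0 kcal/mol or less apart, two reaction energies are too close to call.

The reaction energies at B3LYP/def2-SVP are -49.8 kcal/mol (the 4-cyanophenyl member) and -44.8 kcal/mol (the 4-methylphenyl member); the difference comes to 5.0 kcal/mol, and the lower value belongs to the 4-cyanophenyl member.

For the reaction energy at B3LYP-D3(BJ)/def2-SVP the calculation returns -49.7 kcal/mol for the 4-cyanophenyl member and -44.6 kcal/mol for the 4-methylphenyl member: the 4-cyanophenyl member is lower in reaction energy by 5.1 kcal/mol.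

On paper, the 4-methylphenyl member's reaction forwards and the 4-cyanophenyl member's backwards add up to an exchange, whose energy is the 4-methylphenyl member's reaction energy less the 4-cyanophenyl member's.

As the level changes, the 4-cyanophenyl member's reaction energy shifts by +0.1 kcal/mol, the 4-methylphenyl member's by +0.2 kcal/mol; with its sign, the difference is +5.0 kcal/mol before and +5.1 kcal/mol after the change, 0.1 kcal/mol apart.

The count for this class covers 122 pairs built from 78 reactions: by size, reaction energies shift by 0.6 kcal/mol in the median and differences change by 0.2 kcal/mol; eight in ten differences change by no more than 0.7 kcal/mol; a lower member is named at B3LYP/def2-SVP in 107 pairs; at B3LYP-D3(BJ)/def2-SVP that member stays lower in 105, gives way in none, and the call is too close in 2; that count includes this pair.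

If a further pair from the class is to be judged, estimate the difference at B3LYP-D3(BJ)/def2-SVP by the one at B3LYP/def2-SVP; eight times out of ten the two lie within 0.7 kcal/mol; in 105 of the 107 ranked pairs the lower member stays the same; the 0.2 kcal/mol of a difference compares with 0.6 kcal/mol for a reaction energy on its own: at least double; what is measured is the change of level, not the error of either level.

This pair's own difference changes by 0.1 kcal/mol between the two settings, within the rule's 0.7 kcal/mol; at B3LYP/def2-SVP as at B3LYP-D3(BJ)/def2-SVP, the lower reaction energy belongs to the 4-cyanophenyl member.

How often such an estimate holds was counted on some computed cases of the class; for further cases it may hold less often.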